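Student: The silicon on this ketone can move from carbon to oxygen and leave an alkene behind; how do I tell the E-alkene route from the Z-alkene route?

Tutor: How high is the barrier to each alkene, and what at the transition states tells the two apart? Let us build the answer from the structures, one step at a time.

Begin with the molecule on the E-alkene path, `CC[C@H:4]([C:3](C)=[O:8])[Si:5](C)(C)C`. Read it atom by atom. C4 carries an ethyl group, a hydrogen, the silicon Si5 and the carbonyl carbon C3. C3 carries a methyl group and the oxygen O8, and Si5 carries three methyl groups. Now look at the whole change, `CC[C@H:4]([C:3](C)=[O:8])[Si:5](C)(C)C>>CC/[CH:4]=[C:3](\C)[O:8][Si:5](C)(C)C`. In the product the silicon sits on O8. Si5-O8 forms. Si5-C4 breaks. C4-C3 rises to a double bond, and C3-O8 drops to a single bond.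

The Z-alkene path starts from `CC[C@@H:4]([C:3](C)=[O:8])[Si:5](C)(C)C` and ends at `CC/[CH:4]=[C:3](/C)[O:8][Si:5](C)(C)C`. Compare the two drawings carefully. The atoms are joined in the same way and the same bonds change. The starting structures are drawn as mirror images, but either enantiomer can take either path; the difference lies in the geometry of the C4-C3 double bond in the product. The fork here is a fork of names, then: each path goes by the alkene it reaches.

That leaves three things open. How far have the bonds to Si5 come at the transition state? How high is each barrier? And what separates the two transition states?

Before we go to the saddle point, we need one term pinned down. By bond order is meant the Wiberg bond order in the IAO basis, at B3LYP-D3(BJ)/def2-SVP. On the E-alkene path, Si5 has one bond to lose and one to gain. Which of the two has come further at the transition state? Si5-C4 and Si5-O8 are about equally far along at the E-alkene transition state. And where on the whole road does the saddle point stand, for each of the two alkenes? The transition state is central in both paths.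

Now we can ask for the heights. Barriers are counted from the reactant at its lowest located minimum; unless something else is named they are given in electronic energy, in the gas phase, at ωB97M-V/def2-TZVP//B3LYP-D3(BJ)/def2-SVP. With that in place, put the two paths next to each other. From the E-alkene path to the Z-alkene path the barrier in electronic energy above the reactant at its lowest located minimum at ωB97M-V/def2-TZVP//B3LYP-D3(BJ)/def2-SVP in the gas phase goes up by 4.5 kcal/mol, from 29.6 kcal/mol to 34.1 kcal/mol. Which of the two comes out ahead? The E-alkene path is favoured over the Z-alkene path, of the paths computed.

What tells the transition states apart? Look first at the bonds to silicon, the ones that move. The two paths are about the same in the Si5-O8 distance, the Si5-C4 distance, the share of its change in bond order that Si5-O8 has made and the share of its change in bond order that Si5-C4 has made, all at the transition state.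

Then turn to the two ends of each path. The E-alkene path has a reaction energy of -9.3 kcal/mol in electronic energy between the separate, relaxed molecules of the two sides at ωB97M-V/def2-TZVP//B3LYP-D3(BJ)/def2-SVP in the gas phase on the E-alkene path. The Z-alkene path has a reaction energy of -10.3 kcal/mol in electronic energy between the separate, relaxed molecules of the two sides at ωB97M-V/def2-TZVP//B3LYP-D3(BJ)/def2-SVP in the gas phase on the Z-alkene path.

One question remains for a student who likes to check: how do the two barriers read with the method that produced the geometries? The barrier in electronic energy above the reactant at its lowest located minimum at B3LYP-D3(BJ)/def2-SVP in the gas phase on the E-alkene path, 32.9 kcal/mol, is lower than that on the Z-alkene path, 37.8 kcal/mol.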